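`C[C:5]1=[C:4](C(F)F)[CH2:1][N:8]=[N:7][CH2:3]1>>C[C:5]([C:4](C(F)F)=[CH2:1])=[CH2:3].[N:8]#[N:7]`

`C[C:5]1=[C:4](F)[CH2:1][N:8]=[N:7][CH2:3]1>>C[C:5]([C:4](F)=[CH2:1])=[CH2:3].[N:8]#[N:7]`

Taken from left to right as drawn, the one reaction is a retro-Diels-Alder loss of dinitrogen from a 3,6-dihydropyridazine to a diene and so is the other.

Both members start from the same frame, a six-membered ring of C1, N8, N7, C3, C5 and C4 with a methyl group on C5, and both give dinitrogen, made of N7 and N8. On the left-hand side of each reaction stands one ring compound, with a double bond between N7 and N8 and another between C4 and C5. On the right-hand side stand two molecules: dinitrogen and an open-chain diene whose four-carbon backbone runs C3, C5, C4, C1. Two bonds break, C1-N8 and C3-N7, and the ring is open. C1-C4 rises to a double bond, and so does C5-C3. C4-C5 drops to a single bond. N7-N8 rises to a triple bond.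

The one group that changes sits on C4. The difluoromethyl member has a difluoromethyl group there, joined through its carbon, and the fluoro member has a fluorine atom. On the left-hand side, C4 is a ring carbon; on the right-hand side, it is an inner carbon of the diene. On both sides the group stands on an atom whose bonds change, and C1 and C5 are the neighbours of that atom. C1-N8 begins at one of those neighbours, and C3-N7 begins one carbon beyond C5.

One definition serves both members: right-hand side less left-hand side, taken between the separate, relaxed molecules of the two sides; reaction energies are ranked with their signs, the more negative being the lower, and not ranked at 1.0 kcal/mol or less apart; the four reaction energies are computed at B3LYP-D3(BJ)/def2-SVP for the gas phase; the same structures, optimised at B3LYP-D3(BJ)/def2-SVP, are used for both kinds of energy, and the harmonic frequencies come from that level; the conditions behind a free energy are an ideal gas at 1 atm for each molecule, and 298.15 K; both reactions split one molecule into two; the entropy gained with the new free motion enters only the free energy, with a minus sign.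

The reaction energies in electronic energy are -29.4 kcal/mol (the difluoromethyl member) and -33.4 kcal/mol (the fluoro member); the difference comes to 4.0 kcal/mol, and the lower value belongs to the fluoro member.

In free energy the reaction energy of the difluoromethyl member is -43.3 kcal/mol and that of the fluoro member -47.5 kcal/mol, so that the fluoro member lies 4.2 kcal/mol lower.

Subtracting the difluoromethyl member's reaction energy from the fluoro member's gives the energy of a formal exchange: the fluoro member's reaction forwards, the difluoromethyl member's backwards.

The step from electronic energy to free energy changes the reaction energy of the difluoromethyl member by -13.9 kcal/mol and that of the fluoro member by -14.1 kcal/mol; the difference reads -4.0 kcal/mol in electronic energy and -4.2 kcal/mol in free energy and so changes by 0.2 kcal/mol.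

For this class the count runs over 315 pairs, which draw on 253 reactions: 0.4 kcal/mol is the median size of a difference's change, 14.8 kcal/mol that of a reaction energy's shift; in eight pairs out of ten the change is 0.8 kcal/mol or less; 240 pairs can be ranked in electronic energy, and in free energy the ranking is unchanged in 216, reversed in none and lost, as too close, in 24; this pair was itself counted.

If the pair is a new one of this class, the difference in electronic energy serves as the estimate in free energy, to within 0.8 kcal/mol eight times out of ten; of the 240 ranked pairs the ranking survives in 216; one reaction energy alone shifts by 14.8 kcal/mol in the median, at least double the 0.4 kcal/mol of a difference; the counts compare one setting with the other and give no verdict on the harmonic treatment.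

This pair's own difference changes by 0.2 kcal/mol between the two settings, within the rule's 0.8 kcal/mol; the fluoro member stays the lower member, in electronic energy and in free energy.

How often such an estimate holds was counted on some computed cases of the class; for further cases it may hold less often.

B3LYP-D3(BJ)/def2-SVP puts the electronic reaction energies too high: on the same geometries ωB97M-V/def2-TZVP gives -34.6 kcal/mol for the difluoromethyl member and -38.9 kcal/mol for the fluoro member.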